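`C[C:4](=[CH:1][CH-:5][N+:7](C(F)F)=[CH2:9])[CH3:2]>>C[C:4](/[CH:1]=[CH:5]\[N:7](C(F)F)[CH3:9])=[CH2:2]`

`C[C:4](=[CH:1][CH-:5][N+:7](c1ccc([N+](=O)[O-])cc1)=[CH2:9])[CH3:2]>>C[C:4](/[CH:1]=[CH:5]\[N:7](c1ccc([N+](=O)[O-])cc1)[CH3:9])=[CH2:2]`

The pair shown is made of two reactions of a single class: each time, from left to right as drawn, a [1,6] shift of hydrogen from a methyl group, cis to the dipole on the far carbon of the vinyl group, to the methylene end of a vinyl azomethine ylide, giving an N-methyl-1-aminodiene.

Both the difluoromethyl member and the 4-nitrophenyl member use the same reacting atoms under the same labels: the chain C2, C4, C1, C5, N7, C9, with H2 on C2. On the left-hand side of each reaction stands the vinyl azomethine ylide. N7 carries a formal plus charge and a double bond to the methylene carbon C9, C5 carries a formal minus charge, and C1 is double-bonded to C4, which holds two methyl groups. One of those methyl groups is C2 with its H2. On the right-hand side stands a neutral diene with no formal charges on N7 or C5. H2-C9 forms, so C9 is now a methyl group on N7, and H2-C2 breaks. C2-C4 rises to a double bond, and so does C1-C5. C4-C1 drops to a single bond, and so does N7-C9. The one group that changes from member to member is the substituent on N7: a difluoromethyl group in the difluoromethyl member, a 4-nitrophenyl group in the 4-nitrophenyl member. On both sides of each reaction this group is bonded directly to N7, itself an atom whose bonds change. In the 4-nitrophenyl group, the nitro group stands on the ring carbon opposite the one bonded to N7.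

The structures of reactants and products were optimised once, in the gas phase, and both media use them; one definition serves both members: right-hand side less left-hand side, taken between the reactant and the product, each at its lowest located minimum; the reaction energies compared are electronic ones, from the single level B3LYP-D3(BJ)/def2-SVP; lower means further towards the negative; at 1.0 kcal/mol or less apart, two reaction energies are too close to call. The reaction energies in the gas phase are -27.5 kcal/mol (the difluoromethyl member) and -28.4 kcal/mol (the 4-nitrophenyl member); the two differ by 0.9 kcal/mol: too close to call. The difluoromethyl member's reaction energy in a conductor-like polarizable continuum model of acetonitrile amounts to -27.2 kcal/mol, the 4-nitrophenyl member's to -29.7 kcal/mol; the two differ by 2.5 kcal/mol, with the 4-nitrophenyl member the lower. Subtracting the difluoromethyl member's reaction energy from the 4-nitrophenyl member's gives the energy of a formal exchange: the 4-nitrophenyl member's reaction forwards, the difluoromethyl member's backwards. Between the gas phase and the conductor-like model of acetonitrile the shifts in reaction energy are +0.3 kcal/mol for the difluoromethyl member, -1.3 kcal/mol for the 4-nitrophenyl member; that takes the difference from -0.9 kcal/mol to -2.5 kcal/mol: a change of 1.6 kcal/mol. Within the class (58 counted pairs from 63 reactions), the median sizes are 0.8 kcal/mol for the shift of a reaction energy and 1.3 kcal/mol for the change of a difference; in eight pairs out of ten the change stays at 2.0 kcal/mol or less; of 51 pairs with a lower member in the gas phase, that member is still the lower in the conductor-like model of acetonitrile in 51, the other one in none, and the call is too close in none; this pair was itself counted for the class. In the case of one more pair from this class, the difference in the gas phase serves as the estimate in the conductor-like model of acetonitrile, to within 2.0 kcal/mol eight times out of ten; the ranking is kept in 51 of 51 ranked pairs; single reaction energies are shifted no more than differences in this class: 0.8 kcal/mol against 1.3 kcal/mol in the median; whether the continuum model is right in itself, these counts do not say. The rule, applied to this pair, misses by 1.6 kcal/mol, within the 2.0 kcal/mol allowed; and a ranking is possible in the conductor-like model of acetonitrile (the 4-nitrophenyl member lower) but not in the gas phase.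

How often such an estimate holds was counted on some computed cases of the class; for further cases it may hold less often.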